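`[H]/[N:4]=[C:6](/[C:2](N)=[C:5](C)C)[NH:7]C`

Take the bonds that have to be made and broken, N7-C5 to be made and N7-C6 to be broken, in this reaction: `[H]/[N:4]=[C:6](/[C:2](N)=[C:5](C)C)[NH:7]C>>C[C:5](C)([C:2](N)=[C:6]=[NH:4])[NH:7]C`. The steps of one class all share one pattern of changing bonds between the same elements; in this step a carbon-nitrogen bond forms, a carbon-nitrogen bond breaks, a carbon-carbon single bond becomes a double bond and a carbon-carbon double bond becomes a single bond; the members are steps that start from one molecule, taken from two public data sets and computed anew. Membership goes by the changing bonds and by which of them share an atom, not by what else the molecule bears; the largest member has 9 non-hydrogen atoms.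

What does the reactant hold? Read it outward from C6, and you find a carbon with three neighbours. N4 is joined to it by a double bond and bears one hydrogen. N7 is joined to it by a single bond and bears one hydrogen and a methyl group. The third neighbour is C2, which carries an amino group and stands in a double bond to C5. And C5? It bears two methyl groups. Reactant and product hold the same atoms, so you are looking at a rearrangement of one molecule.

Now the changes. N7-C6 breaks, N7-C5 forms, C2-C5 drops to a single bond and C6-C2 rises to a double bond. At the saddle point, four of the five labelled atoms form a ring, and the other one lies outside it. What is new in the product? C5 now has four single bonds, to its two methyl groups, to C2 and to N7. C6 now has two neighbours, C2 and N4, and you see a double bond to each.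

B3LYP-D3(BJ)/def2-SVP, gas phase, for energies, geometries and harmonic frequencies alike; in this class one molecule passes through the saddle point, and both barriers count from the minimum at the reactant end of the path. Vibrations keep half a quantum each even at absolute zero: the zero-point energy; its change on the way to the saddle point goes into the barrier. A correction of -1.9 kcal/mol leads from this step's barrier of 66.7 kcal/mol in electronic energy to 64.8 kcal/mol with zero-point energy. Counted over 165 of the class's steps, the correction has a median of -1.8 kcal/mol; the middle four fifths reach from -2.9 kcal/mol to -1.1 kcal/mol; the step told here lies inside that range. With only the electronic barrier of a further step in hand: take off 1.8 kcal/mol, keep 1.1 kcal/mol as margin; at least four of five counted steps lay inside. Here: 64.9 kcal/mol with the median correction, 64.8 kcal/mol by the calculation: 0.1 kcal/mol apart, inside the margin.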